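`[CuH:4]<-1<-2(<-[P:2](C)(C)CC[P]2(C)C)<-[CH:3](Cn2cnc3cc(cc(Br)c23)S(=O)(=O)c2cc(/C(=N/[H])N)sc2SC)=[CH2:5]1`

Next to copper Cu4 sit the hydride H4, the alkene carbons C3 and C5, and the phosphorus atom P2 with its partner phosphorus, as in the step `[CuH:4]<-1<-2(<-[P:2](C)(C)CC[P]2(C)C)<-[CH:3](Cn2cnc3cc(cc(Br)c23)S(=O)(=O)c2cc(/C(=N/[H])N)sc2SC)=[CH2:5]1>>[Cu:4]<-1(<-[P:2](CC[P]1(C)C)(C)C)[C@H:3](Cn1cnc2c1c(cc(c2)S(c1cc(/C(N)=N/[H])sc1SC)(=O)=O)Br)[CH3:5]`. An arrow in the drawing shows a ligand atom that lends electrons to the metal, and neighbouring carbons with arrows are held side-on as one unit. In the starting complex Cu4 bears bis(dimethylphosphino)ethane. The alkene carbon C3 carries a methylene group attached to a nitrogen of a fused aromatic ring system; that ring system bears a bromine and a sulfonyl group, and the sulfonyl group leads to a sulfur-containing aromatic ring with an amidine and a methylthio group. OrbMol v2 (a neural network potential) produced both geometries and energies; OrbMol v2 aims to copy ωB97M-V/def2-TZVPD, and a small network taught at this level on like steps corrected geometries and energies alike. The end structure carries C3 on Cu4 as an alkyl carbon, C5 as a methyl group, and the chelate ring of the phosphine still on the metal. What happens here is the shift of a hydride from copper to the end carbon of a bound alkene. As drawn, C5-H4 forms while Cu4-H4 and Cu4-C5 break. Which alkene carbon takes H4? The drawing fixed the direction of addition, the calculation did not choose it, and the direction that puts Cu4 on C5 is not covered here. Does the hydride go to the alkene ahead of the sulfonyl group, the amidine or the bromine-bearing carbon? Whether the hydride would take another group of the molecule first was not examined. Which spin state holds along the path? All three points were calculated with paired spins, as a singlet. The hydrogen on its way from Cu4 to C5 comes first. Before the step Cu4-H4 is 1.58 Å, at the saddle point 1.60 Å, and C5-H4 is 1.68 Å at the saddle point and 1.10 Å after the step. The alkene carbons and the metal contacts come next. Cu4-C5 moves from 2.12 Å before the step to 2.08 Å in the transition structure and to 3.01 Å after the step, and at the saddle point C3-C5 is 1.42 Å; it is 1.36 Å before the step and 1.53 Å after the step. The new metal-alkyl link and the phosphine contact complete the picture. After the step Cu4-C3 is 2.00 Å, and Cu4-P2 passes from 2.25 Å in the transition structure to 2.28 Å after the step. Gas-phase electronic energy is meant, measured from the first minimum. The path runs over a saddle point 10.3 kcal/mol above the start. The barrier is that of one starting conformer. Counted from the start, the final form is 15.8 kcal/mol lower. Does the count include vibrational energy? Electronic energies contain no zero-point energy, and a hydrogen moves in this step.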